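The forecaster saw the structures, the bonds that change, the level and the medium, and no number of the calculation. The reaction as drawn is `[CH:1]#[N+:5][S-:4].CC(C)OC(=O)[CH:6]=[CH2:8]>>CC(C)OC(=O)[C@H:6]1[CH:1]=[N:5][S:4][CH2:8]1`. As drawn, from left to right, this step is a 1,3-dipolar cycloaddition of a nitrile sulfide to an alkene. Partner A is `[CH:1]#[N+:5][S-:4]`, which bears C1, S4 and N5, and partner B is `[CH2:8]=[CH:6]C(=O)OC(C)C`, which bears C6 and C8.

What can be read off the drawing? In partner A the chain runs from C1 through N5 to S4, and C1 carries one hydrogen. In partner B the ester group stands on C6, and C8 is the methylene end of the double bond. Two bonds form, C1-C6 and S4-C8. C6-C8 drops to a single bond, and C1-N5 drops from a triple to a double bond. The product as drawn holds a five-membered ring, with the ester group still on C6.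

What would somebody with only these structures look for? The forecaster reasoned that the ester group polarised the double bond and left C8 as the electron-poor end. It expected the filled orbital of the dipole to be largest on sulfur. It expected the empty orbital of the alkene to be largest on C8. The forecaster argued that this pairing would favour S4-C8 electronically. The forecaster reasoned that sulfur was large and that its final bond to carbon would be long. It concluded that S4-C8 would still be stretched more than C1-C6 at the transition state, and that both would remain short of their product values.

What about the height and the position of the saddle point? The forecaster thought a reactive dipole meeting an activated alkene would keep the barrier above the complex in check. It argued that two strong new bonds and a strongly exothermic closure would make the transition state early.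

How long are the two new contacts in the optimised structure? The carbon-carbon contact comes out as C1-C6 measuring 2.28 Å at the transition state; the forecast of 2.30 Å for C1-C6 was 0.02 Å too long, which counts as a hit.

And the contact to sulfur? Here the structure has S4-C8 measuring 2.69 Å. The forecast of 2.50 Å for S4-C8 was 0.19 Å too short. For scale, the finished ring has C1-C6 measuring 1.53 Å at the product end of the path and S4-C8 measuring 1.86 Å.

How far have the bonds come at the saddle point? The bond orders are of Wiberg's kind, in the IAO basis and the charges are IAO charges, at B3LYP-D3(BJ)/def2-SVP. Along the path the bonds change in one stage. The two new bonds appear as C1-C6 with a bond order of 0.25 at the transition state and S4-C8 with a bond order of 0.30. The two old multiple bonds appear as C1-N5 with a bond order of 2.26 and C6-C8 with a bond order of 1.61. C1-C6 stands at 26% of its change in bond order, and S4-C8 stands at 30% of its change in bond order. The two forming bonds have made 28% of their change in bond order on average, alongside a synchronicity of 0.92 at the transition state. The blind forecast that the transition state would be early holds: the saddle point is early.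

What do the two ends of the path give in energy? What follows is electronic energy at PBE0-D3(BJ)/def2-TZVP on geometries from B3LYP-D3(BJ)/def2-SVP in the gas phase wherever nothing else is named, with each barrier counted from the complex of the two partners. The calculation has a -47.2 kcal/mol reaction energy in electronic energy between the minima at the two ends of the path at PBE0-D3(BJ)/def2-TZVP//B3LYP-D3(BJ)/def2-SVP in the gas phase.

What does a surrounding medium do to the climb? Going from the gas phase to the SMD (solvation model based on density) continuum model of toluene at B3LYP-D3(BJ)/def2-SVP, in electronic energy, raises the barrier, counted from the separated molecules, by 1.6 kcal/mol. Going from the gas phase to the SMD (solvation model based on density) continuum model of acetonitrile at B3LYP-D3(BJ)/def2-SVP, in electronic energy, raises the barrier, counted from the separated molecules, by 2.7 kcal/mol.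

How high, then, is the climb from the complex in the gas phase? With the saddle point and the minima on both sides kept as optimised at B3LYP-D3(BJ)/def2-SVP, the barrier in electronic energy above the complex of the two partners in the gas phase comes to 8.7 kcal/mol at B3LYP-D3(BJ)/def2-SVP, 8.7 kcal/mol at B3LYP-D3(BJ)/def2-TZVP, 10.8 kcal/mol at M06-2X/6-311+G(d,p), 10.6 kcal/mol at ωB97M-V/def2-TZVP and 6.6 kcal/mol at PBE0-D3(BJ)/def2-TZVP. The blind forecast of 12.0 kcal/mol for the barrier in electronic energy above the complex of the two partners at PBE0-D3(BJ)/def2-TZVP//B3LYP-D3(BJ)/def2-SVP in the gas phase was 5.4 kcal/mol too high.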